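Exam question: for the reaction `C=C/[CH:6]=[N+:5](/C)[O-:7].O=[N+]([O-])/[CH:9]=[CH:8]/C(F)(F)F>>C=C[C@H:6]1[N:5](C)[O:7][C@@H:9]([N+](=O)[O-])[C@@H:8]1C(F)(F)F`, where does the transition state lie and how high is the barrier?

Two bonds have to be made, C6-C8 and O7-C9. Nothing has to be broken outright: as drawn, C6-N5 drops to a single bond and C8-C9 drops to a single bond. As drawn, from left to right, this step is a 1,3-dipolar cycloaddition of a nitrone to an alkene.

In the nitrone, C6 is the carbon of the double bond to N5 and carries a vinyl group and one hydrogen; N5 carries a methyl group and a formal positive charge, and O7, bonded to N5, carries a formal negative charge. In the alkene, C9 carries the nitro group and C8 the trifluoromethyl group, each beside one hydrogen. C6 joins C8 and O7 joins C9, so a ring closes. The product ring has five members, C6, N5, O7, C9 and C8, and the product as drawn has stereocentres at C6, C8 and C9. The transition state found is exo, with the nitro group as the reference group.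

Three questions stay open: where on the path the transition state lies, how high it stands, and how far the bond changes have come there. The numbers need their convention: unless something else is named, barriers are counted from the complex of the two partners and given in electronic energy, in the gas phase, at B3LYP-D3(BJ)/def2-SVP. Likewise, the charges are IAO charges and the bond orders are of Wiberg's kind, in the IAO basis.

Where does the transition state lie? The transition state comes at 54% of the stretch of the path in which the bonds change. The pairs to watch there are C6 with C8 and O7 with C9: once 54% of the stretch of the path in which the bonds change lies behind, the electronic energy at B3LYP-D3(BJ)/def2-SVP in the gas phase has come to 14.2 kcal/mol above the complex of the two partners; C6-C8 measures 2.07 Å (bond order 0.47), O7-C9 measures 1.98 Å (0.42).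

How high is the barrier? The climb comes out as a barrier of 14.2 kcal/mol in electronic energy above the complex of the two partners at B3LYP-D3(BJ)/def2-SVP in the gas phase. Beside it stands a barrier of 15.2 kcal/mol in electronic energy above the complex of the two partners at ωB97M-V/def2-TZVP//B3LYP-D3(BJ)/def2-SVP in the gas phase.

How far have the bond changes come at the transition state? Judged by how far the bond changes have come at the transition state, 44% on average (under 40% early, over 60% late), the transition state is central; the per cent of the stretch says where it lies on the way, which is another measure.

Beyond the transition state, the bonds to read remain C6-C8 and O7-C9: once 98% of the stretch of the path in which the bonds change lies behind, the electronic energy at B3LYP-D3(BJ)/def2-SVP in the gas phase has come to 7.6 kcal/mol below the complex of the two partners; C6-C8 measures 1.62 Å (bond order 0.90), O7-C9 measures 1.49 Å (0.92).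

At 98% of that stretch the path is not yet at its end: the energy there lies 5.9 kcal/mol above the minimum at the product end of the path. For the whole step the calculation finds a reaction energy of -13.5 kcal/mol in electronic energy between the minima at the two ends of the path at B3LYP-D3(BJ)/def2-SVP in the gas phase. This step's reaction energy is better taken from ωB97M-V/def2-TZVP, which on the same geometries gives -22.7 kcal/mol.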